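All four paths start from the same two molecules, `CO[c:2]1o[cH:7][cH:5][cH:4]1` and `C/[N:1]=[CH:8]/C1CC1`. One is a furan with a methoxy group on C2; the ring oxygen links C2 to C7, and C4 and C5 complete the ring. The other carries a methyl group on N1 and a cyclopropyl group on C8. Whatever the path, the carbon-nitrogen double bond adds across C2 and C7 of the furan, and the reacting atoms form a ring of six atoms at the transition state. The bookkeeping is the same each time: C8-N1 drops to a single bond, C2-C4 and C5-C7 each drop to a single bond, and C4-C5 rises to a double bond.

The paths part over which end of the partner goes where. The exo ortho path draws as `CO[c:2]1o[cH:7][cH:5][cH:4]1.C/[N:1]=[CH:8]/C1CC1>>CO[C@:2]12O[C@H:7]([CH:5]=[CH:4]1)[N:1](C)[C@H:8]2C1CC1`, with C2-C8 and C7-N1 as the new bonds. The exo meta path draws as `CO[c:2]1o[cH:7][cH:5][cH:4]1.C/[N:1]=[CH:8]/C1CC1>>CO[C@@:2]12O[C@@H:7]([CH:5]=[CH:4]1)[C@H:8](C1CC1)[N:1]2C`, with C7-C8 and C2-N1 as the new bonds. Each orientation also has an endo form, named by where the cyclopropyl group stands at the transition state. These end in `CO[C@]12C=C[C@H](O1)N(C)[C@H]2C1CC1` for ortho and `CO[C@]12C=C[C@H](O1)[C@@H](C1CC1)N2C` for meta.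

A chemist planning around this reaction wants some plain answers. How long are the new bonds at each transition state? How high is each barrier from the shared start? Which orientation and which shape have the lowest barrier?

Start with the lengths. For the ortho pair, the saddle point on the exo side shows 2.14 Å for C2-C8 and 1.90 Å for C7-N1 at the transition state of the exo ortho path, and the endo side shows 2.05 Å for C2-C8 and 2.02 Å for C7-N1 at the transition state of the endo ortho path. The meta pair has its own values: the exo side shows 2.00 Å for C7-C8 and 2.07 Å for C2-N1 at the transition state of the exo meta path, and the endo side shows 1.90 Å for C7-C8 and 2.18 Å for C2-N1 at the transition state of the endo meta path.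

Now the energy. The setting, unless another is named: electronic energy, ωB97M-V/def2-TZVP//B3LYP-D3(BJ)/def2-SVP, the gas phase, with a barrier measured from the separated molecules. With all four paths on that footing, in rising order of the barrier in electronic energy above the separated molecules at ωB97M-V/def2-TZVP//B3LYP-D3(BJ)/def2-SVP in the gas phase: the exo meta path, 22.5 kcal/mol; the endo meta path, 27.9 kcal/mol; the exo ortho path, 31.4 kcal/mol, and the endo ortho path, 31.6 kcal/mol, about the same.

Take the meta pair on its own. The exo meta path is favoured over the endo meta path, of the paths computed. In numbers, the barrier in electronic energy above the separated molecules at ωB97M-V/def2-TZVP//B3LYP-D3(BJ)/def2-SVP in the gas phase of the exo meta path lies 5.4 kcal/mol below that of the endo meta path. Across the exo pair, the barrier in electronic energy above the separated molecules at ωB97M-V/def2-TZVP//B3LYP-D3(BJ)/def2-SVP in the gas phase of the exo meta path lies 8.9 kcal/mol below that of the exo ortho path.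

In what do the four transition states differ? By bond order is meant the Wiberg bond order in the IAO basis, by charge the IAO charge, at B3LYP-D3(BJ)/def2-SVP. How far along the path does each one stand? The transition state is central in all four paths. One pair of new bonds can be named on its own: C2-C8 and C7-N1 are about equally far along at the transition state of the endo ortho path.

Charge on the partner is the next thing to look at, atom by atom. For the nitrogen, in rising order of the charge on N1 at the transition state: the endo meta path, -0.38 e; the exo meta path, -0.35 e; the endo ortho path, -0.31 e; the exo ortho path, -0.28 e. For the carbon, in rising order of the charge on C8 at the transition state: the exo ortho path, -0.04 e, and the endo ortho path, -0.03 e, about the same; the exo meta path, 0.00 e, and the endo meta path, 0.01 e, about the same. Does the charge on C8 go along with the barrier here?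

Among the four paths, in every pair that differs in both, the lower barrier in electronic energy above the separated molecules at ωB97M-V/def2-TZVP//B3LYP-D3(BJ)/def2-SVP in the gas phase goes with the more positive charge on C8 at the transition state; in one further pair the barrier differs though that charge does not.

Now the products. For the four of them, in rising order of the reaction energy in electronic energy between the separate, relaxed molecules of the two sides at ωB97M-V/def2-TZVP//B3LYP-D3(BJ)/def2-SVP in the gas phase: the exo meta path, -9.0 kcal/mol; the endo meta path, -6.9 kcal/mol; the endo ortho path, -5.8 kcal/mol, and the exo ortho path, -5.2 kcal/mol, about the same. Does the reaction energy go along with the barrier here?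

Among the four paths, in every pair that differs in both, the lower barrier in electronic energy above the separated molecules at ωB97M-V/def2-TZVP//B3LYP-D3(BJ)/def2-SVP in the gas phase goes with the lower reaction energy between the separate, relaxed molecules of the two sides.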